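`O=c1o[cH:9][c:1](C(F)(F)F)[cH:7][cH:5]1.O=[N+]([O-])c1ccc([C:3]#[CH:6])cc1`

We change one group and leave everything else alone: the 4-nitrophenyl group on C3 of the alkyne gives way to an oxazol-2-yl group. We draw the 4-nitrophenyl member on the board as `O=c1o[cH:9][c:1](C(F)(F)F)[cH:7][cH:5]1.O=[N+]([O-])c1ccc([C:3]#[CH:6])cc1>>O=C1O[C@H:9]2[C:1](C(F)(F)F)=[CH:7][C@@H:5]1[CH:6]=[C:3]2c1ccc([N+](=O)[O-])cc1`. Its alkyne is `C#Cc1ccc([N+](=O)[O-])cc1`, and the oxazol-2-yl member takes the alkyne `C#Cc1ncco1` as its partner. Both members share the ring `O=c1[cH:5][cH:7][c:1](C(F)(F)F)[cH:9]o1`, with a trifluoromethyl group on C1.

Let us read the drawing. Two new bonds form, C9-C3 and C5-C6, one at each end of the alkyne. In the drawn product, C7-C1 rises to a double bond, C5-C7 and C1-C9 each drop to a single bond, and C6-C3 ends as a double bond. The varied group therefore stands directly on C3, an atom that gains a bond.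

Two questions are now on the board. What does the swap do to the barrier? And does it reach C9-C3 and C5-C6 in the same way?

Before we put up any energy, we agree on terms: what follows is electronic energy at ωB97M-V/def2-TZVP on geometries from B3LYP-D3(BJ)/def2-SVP in the gas phase wherever nothing else is named, with each barrier counted from the separated molecules. Going across the pair, from the 4-nitrophenyl member to the oxazol-2-yl member the barrier in electronic energy above the separated molecules at ωB97M-V/def2-TZVP//B3LYP-D3(BJ)/def2-SVP in the gas phase goes down by 3.7 kcal/mol, from 22.6 kcal/mol to 18.9 kcal/mol.

Now we take the transition states bond by bond, and by bond order is meant the Wiberg bond order in the IAO basis, at B3LYP-D3(BJ)/def2-SVP. We begin at C3, with C9-C3 and with the mean of the two forming bonds. The two members are about the same in the mean share of their change in bond order that the two forming bonds have made and the share of its change in bond order that C9-C3 has made, all at the transition state.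

The bond at the other end of the alkyne is C5-C6. The share of its change in bond order that C5-C6 has made at the transition state of the oxazol-2-yl member, 32%, is smaller than that at the transition state of the 4-nitrophenyl member, 42%.

Now we set the two forming bonds of the oxazol-2-yl member beside each other. At the transition state of the oxazol-2-yl member, C9-C3 and C5-C6 are about equally far along.

How evenly do the forming bonds change across the pair? The synchronicity at the transition state of the oxazol-2-yl member, 0.99, is larger than that at the transition state of the 4-nitrophenyl member, 0.83.

Where do the transition states lie on the path? The transition state is early in both members.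

And where does the step end? The reaction energy in electronic energy between the separate, relaxed molecules of the two sides at ωB97M-V/def2-TZVP//B3LYP-D3(BJ)/def2-SVP in the gas phase for the oxazol-2-yl member, -46.2 kcal/mol, is lower than that for the 4-nitrophenyl member, -40.0 kcal/mol.

One more pair of barriers goes on the board: the barrier in electronic energy above the separated molecules at B3LYP-D3(BJ)/def2-SVP in the gas phase for the 4-nitrophenyl member, 17.2 kcal/mol, is higher than that for the oxazol-2-yl member, 13.9 kcal/mol.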